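The reactant `CC[C:9]1=[CH:3][C:6](=[O:7])[C:5](=[O:10])[O:4]1` is drawn as a five-membered ring with a single ring oxygen and two adjacent carbonyl groups. An ethyl group sits on C9, which is also bonded to the ring oxygen O4 and carries a double bond to C3. C3 bears the only ring hydrogen and links C9 to C6, a carbonyl carbon with its oxygen O7. Next to C6 stands C5, the second carbonyl carbon, with its oxygen O10; C5 closes the ring through O4, so it is bonded to two oxygens and one carbon. The step as drawn is `CC[C:9]1=[CH:3][C:6](=[O:7])[C:5](=[O:10])[O:4]1>>CC[C:9]([CH:3]=[C:6]=[O:7])=[O:4].[C-:5]#[O+:10]`. The step drawn here, read from left to right, is a loss of carbon monoxide from a furan-2,3-dione to an alpha-oxoketene.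

Two bonds break, O4-C5 and C5-C6, and both belong to C5, which leaves with O10 as `[C-:5]#[O+:10]`. The ring is gone from `CC[C:9](=[O:4])[CH:3]=[C:6]=[O:7]`, where the ethyl group stays on C9. The remaining changes can be read from the drawing: O4-C9 rises to a double bond, C3-C9 drops to a single bond, C6-C3 rises to a double bond, and C5-O10 rises to a triple bond. O10 stays on C5 in every drawn structure, O7 stays on C6, and C3 keeps its hydrogen. In the open chain, C6 stands doubly bonded to both C3 and O7, and C3 lies between C6 and the carbonyl carbon C9.

What follows is electronic energy at B3LYP-D3(BJ)/def2-SVP in the gas phase wherever nothing else is named, with each barrier counted from the minimum at the reactant end of the path. The charges are IAO charges and the bond orders are of Wiberg's kind, in the IAO basis. The two bonds at C5 are the ones to watch along the path. 1% into the stretch of the path in which the bonds change, the electronic energy at B3LYP-D3(BJ)/def2-SVP in the gas phase stands at 6.2 kcal/mol above the minimum at the reactant end of the path; O4-C5 is 1.46 Å long (bond order 0.89), C5-C6 is 1.61 Å long (0.84).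

Where does the transition state lie? The transition state lies at 48% of the stretch of the path in which the bonds change. How high does the path climb to reach that point? The calculation finds a 27.0 kcal/mol barrier in electronic energy above the minimum at the reactant end of the path at B3LYP-D3(BJ)/def2-SVP in the gas phase, and beside it a 27.5 kcal/mol barrier in electronic energy above the minimum at the reactant end of the path at ωB97M-V/def2-TZVP//B3LYP-D3(BJ)/def2-SVP in the gas phase.

Do O4-C5 and C5-C6 change together, or does one of the two bonds run ahead of the other? Along the path C5-C6 lags behind O4-C5. O4-C5 is half changed at 26% of the stretch of the path in which the bonds change, and C5-C6 is half changed at 44% of that stretch.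

Attention then returns to O4-C5 and C5-C6. 77% into the stretch of the path in which the bonds change, the electronic energy at B3LYP-D3(BJ)/def2-SVP in the gas phase stands at 23.8 kcal/mol above the minimum at the reactant end of the path; O4-C5 is 2.32 Å long (bond order 0.11), C5-C6 is 2.43 Å long (0.12). The point at 77% of that stretch is not the path's end: its energy stands 6.4 kcal/mol above the minimum at the product end of the path. The step has a reaction energy in electronic energy between the minima at the two ends of the path at B3LYP-D3(BJ)/def2-SVP in the gas phase that comes to 17.4 kcal/mol.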